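Bonds to make and break in `Fc1ccc([CH2:8]/[CH:3]=[CH:7]\[CH:1]=[CH2:4])cc1>>Fc1ccc(/[CH:8]=[CH:3]/[CH:7]=[CH:1]\[CH3:4])cc1`: H8-C4 forms, H8-C8 breaks. As drawn, from left to right, this step is a [1,5]-sigmatropic hydrogen shift.

The reactant is an open chain of five carbons, running C8, C3, C7, C1, C4, attached through C8 to a para-fluorophenyl group. C8 is a methylene carbon: it bears the ring, C3, H8 and one other hydrogen. The double bonds of the reactant are C3-C7 and C1-C4, joined through the single bond C7-C1, so the chain holds a conjugated diene with C8 on one end of it. C3-C7 is cis as drawn: C8 and C1 stand on the same side of that double bond. C4 is the terminal methylene carbon, bonded to C1 and two hydrogens. C3, C7 and C1 bear one hydrogen each. The one substituent on the five chain carbons is the para-fluorophenyl group on C8, and the fluorine stands on the ring carbon opposite the one bonded to C8.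

H8 travels from one end of the chain to the other, from C8 to C4. Along the chain, C8-C3 rises to a double bond, C3-C7 drops to a single bond, C7-C1 rises to a double bond and C1-C4 drops to a single bond.

What is new in the product is a methyl group at C4, which holds the former H8 and the two hydrogens C4 already bore, and a diene conjugated with the ring, with its double bonds at C8-C3, trans as drawn, and C7-C1, cis as drawn.

The geometries come from B3LYP-D3(BJ)/def2-SVP; the barriers, electronic energies in the gas phase, count from the reactant at its lowest located minimum. This step's barrier reads 31.1 kcal/mol at B3LYP-D3(BJ)/def2-SVP and 35.4 kcal/mol at ωB97M-V/def2-TZVP, a move by +4.3 kcal/mol. For that change the class's median is +3.3 kcal/mol over 502 steps computed alike; eight of ten lie between +0.8 kcal/mol and +4.5 kcal/mol; this step lies inside that span. A next step of this class computed alike: its barrier at B3LYP-D3(BJ)/def2-SVP plus the class's median, give or take 2.5 kcal/mol, is what to expect at ωB97M-V/def2-TZVP: it held in eight of ten or more of these steps. For this step the sum is 34.4 kcal/mol and the barrier at ωB97M-V/def2-TZVP 35.4 kcal/mol: 1.0 kcal/mol apart, within the allowance.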